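`[Pd+:5]<-1<-2(<-[P:4](C)(CC[P:6]1(C)C)C)([c:1]1cc3c(cc1)c(C(=O)Nc1c(F)cc(F)cc1)cc(=O)[nH]3)<-[CH2:3]=[CH2:2]2`

A: Next to Pd5 sit an aryl ring through C1, an ethene through C3-C2, and a chelating diphosphine through P4 and P6. Each phosphorus carries methyl groups, and an ethane bridge joins them. The aryl ring belongs to a quinolinone, which also carries an amide with a difluorophenyl group on its nitrogen.

B: Draw the step for me.

A: Here it is: `[Pd+:5]<-1<-2(<-[P:4](C)(CC[P:6]1(C)C)C)([c:1]1cc3c(cc1)c(C(=O)Nc1c(F)cc(F)cc1)cc(=O)[nH]3)<-[CH2:3]=[CH2:2]2>>[Pd+:5]1<-2<-3(<-[cH]4c5c(c(C(Nc6c(F)cc(cc6)F)=O)cc(=O)[nH]5)cc[c:1]42[CH2:2][CH2:3]1)<-[P:6](C)(C)CC[P:4]3(C)C`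

B: What kind of step is this?

A: What happens here is the shift of an aryl carbon from cationic palladium to a bound alkene.

B: And the chelate?

A: The ligands of Pd5 at the start include bis(dimethylphosphino)ethane.

B: The coordinates and energies come from OrbMol v2, a neural network potential.

A: As drawn, C1-C2 forms, Pd5-C2 breaks and Pd5-C1 loosens. The complex bears one positive charge in all, and no counterion was included.

B: What stands across the metal?

A: At the start C1 stands across Pd5 from P6, at the end C3 from P4, and no rearranged form was calculated.

B: And the alkene?

A: At the start the alkene already lies in the plane of the other ligands, and the cost of turning it from an upright form is not counted.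

B: What fills the metal's open place at the end, with C3 still on Pd5?

A: At the end the ring that moved is held side-on by Pd5, through C1 and a neighbouring carbon, drawn as two arrows.

B: The forecaster had the drawing, the kind of step, the method and a note on the starting form, and no number. The forecaster took the little chelate and its methyl groups as too slight a crowd to speed the step by much. It judged that the phosphorus across from the aryl carbon had already weakened that bond to the metal, and that the positive charge kept the alkene electrophilic. It reasoned that an aryl group could lean its pi system toward C2 through a three-centre saddle point and tilt its ring, which put the barrier under that of an alkyl group. The electron-rich phosphines, it thought, steadied the ground state and pushed back a little, leaving a moderate climb, while the alkene's ready alignment earned no discount when energy was counted from the minimum. It allowed the remote amide and quinolinone substituents only a minor electronic say. The forecaster reasoned that a pi bond and a palladium-aryl bond gave way to a carbon-carbon sigma bond and a palladium-alkyl bond, with the arene taking up the vacant site, and it judged the step clearly downhill. At the saddle point it kept Pd5-C1 only a little stretched, as the ipso carbon stayed bridged to the metal.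

A: What became of the new bond?

B: C1-C2 is 2.04 Å at the saddle point, against 2.70 Å in the first minimum and 1.52 Å in the second minimum. For C1-C2 in the transition structure the guess came to 2.00 Å, 0.04 Å too short.

A: And the bond from the metal to the ring?

B: Pd5-C1 passes from 2.06 Å in the first minimum to 2.14 Å in the transition state. For Pd5-C1 at the saddle the forecast came to 2.13 Å, 0.01 Å too short.

A: And the ethene carbons?

B: At the transition state Pd5-C2 is 2.29 Å; it is 2.32 Å in the first minimum and 2.75 Å in the second minimum. C3-C2 passes from 1.36 Å in the first minimum to 1.43 Å at the transition state and to 1.53 Å in the second minimum. Pd5-C3 goes from 2.11 Å in the transition state to 2.07 Å in the second minimum.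

A: And the phosphorus atoms?

B: Pd5-P6 comes to 2.28 Å in the transition structure, against 2.35 Å in the first minimum and 2.23 Å in the second minimum. In the first minimum Pd5-P4 is 2.26 Å, at the saddle point 2.31 Å, in the second minimum 2.38 Å.

A: OrbMol v2 approximates ωB97M-V/def2-TZVPD; a small network taught at that level on like steps corrected its electronic energies.

B: And the energies?

A: Barriers count from the starting form, as gas-phase electronic energy. The step costs a 10.2 kcal/mol barrier.

B: The barrier rests on one initial conformer.

A: On the barrier the forecaster gave 14.0 kcal/mol, which is 3.8 kcal/mol too high.

B: And the end?

A: The second minimum sits 20.9 kcal/mol below the first. That leaves 31.1 kcal/mol for the reverse step. The guess for end minus start, -18.0 kcal/mol, was 2.9 kcal/mol too high.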